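`COc1ccc([C:2]#[N+:7][CH2-:4])cc1.FC(F)C[C:5]#[CH:9]`

Start from the bonds: C2-C9 and C4-C5 have to be made, and C9-C5 drops to a double bond, in this reaction: `COc1ccc([C:2]#[N+:7][CH2-:4])cc1.FC(F)C[C:5]#[CH:9]>>COc1ccc([C:2]2=[N:7][CH2:4][C:5](CC(F)F)=[CH:9]2)cc1`. As drawn, from left to right, this step is a 1,3-dipolar cycloaddition of a nitrile ylide to an alkyne.

The nitrile ylide is `[CH2-:4][N+:7]#[C:2]c1ccc(OC)cc1`. Its reacting part is a chain of three atoms, C2, N7 and C4. C2 carries no hydrogen: it is joined to N7 by a triple bond, and its remaining bond goes to a benzene ring with a methoxy group in the para position. N7 has just these two neighbours, C2 and C4, and bears the formal positive charge. C4 closes the chain as a methylene end with two hydrogens and the formal negative charge.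

The alkyne is `[CH:9]#[C:5]CC(F)F`, and its triple bond stands at the end of the molecule. C9 is the terminal carbon and carries one hydrogen. C5 is the inner alkyne carbon and carries a side chain of two carbons: a methylene group, then a carbon with two fluorines and one hydrogen.

As drawn, the two ends of the chain pair with the two alkyne carbons. C2, the carbon with the benzene ring, goes to C9, the terminal carbon, and the methylene end C4 goes to C5, the carbon with the side chain. Between C2 and N7 the drawing has a triple bond on the left and a double bond on the right.

The product is `COc1ccc([C:2]2=[N:7][CH2:4][C:5](CC(F)F)=[CH:9]2)cc1`. New in it is a five-membered ring of one nitrogen and four carbons, with both formal charges gone; in that ring C2 bears the methoxy-substituted benzene ring, C4 two hydrogens, C5 the side chain and C9 one hydrogen.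

In this class two molecules meet at the saddle point; level, geometries and harmonic frequencies: B3LYP-D3(BJ)/def2-SVP; ideal gases, 298.15 K, 1 atm each; barriers count from the separated molecules. A Gibbs free energy of activation adds to the electronic barrier the changes in zero-point energy, thermal enthalpy and, times minus the temperature, entropy. 5.1 kcal/mol in electronic energy, 17.1 kcal/mol in free energy: a correction of +12.0 kcal/mol. Two molecules become one unit at the saddle point, so free motion turns into vibration: the entropy term alone comes to +11.4 kcal/mol. 31 reactions of the class are counted: their median correction is +12.4 kcal/mol, and four of five run from +11.3 kcal/mol to +13.9 kcal/mol; here it lies inside that range. For a further reaction of the class: its electronic barrier plus 12.4 kcal/mol, margin 1.5 kcal/mol: enough in at least four of five counted reactions. Here: 17.5 kcal/mol by the sum, 17.1 kcal/mol by the calculation: 0.4 kcal/mol apart, inside the margin.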